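Look with me at the groups around the reacting atoms in this step: `c1ccc(C/[N:9]=[CH:6]/[CH:3]=[CH:1]\[CH3:8])cc1>>c1ccc(C[NH:9]/[CH:6]=[CH:3]\[CH:1]=[CH2:8])cc1`. What sits on N9? You find a benzyl group there, and a double bond to C6. And at the other end of the chain? There C8 carries three hydrogens, H8 among them, and its one carbon neighbour is C1.

As drawn, from left to right, this step is a [1,5] sigmatropic shift of hydrogen from a methyl group, cis to the imine carbon and facing the lone pair of nitrogen, to the nitrogen of a 1-azadiene, giving a dienamine.

What do you have on the left? An imine: N9 is double-bonded to C6, C6 is joined to C3, and C3 is double-bonded to C1, with one hydrogen each on C6, C3 and C1. What stands on the right? The dienamine, in which N9 bears the former H8 and is singly bonded to C6 and to the benzyl carbon. Which bond is new? H8-N9 forms. Which one is gone? H8-C8 breaks, as H8 passes from C8 to N9. What happens along the chain? C6-N9 drops to a single bond, and C1-C3 drops to a single bond. C3-C6 rises to a double bond, and C8-C1 rises to a double bond. What sits on C8 on the right? Two hydrogens, which makes it a methylene end.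

The two levels differ in how the energy is computed, not in the structures: the geometries are those of B3LYP-D3(BJ)/def2-SVP; by reaction energy is meant the difference between the reactant and the product, each at its lowest located minimum; the energies are electronic, in the gas phase. This step's reaction energy reads 2.3 kcal/mol at M06-2X/def2-TZVP and 3.5 kcal/mol at ωB97M-V/def2-TZVP: the reaction energy shifts by +1.2 kcal/mol. Within the class, over 193 counted steps, shifts run from +0.6 kcal/mol to +1.5 kcal/mol in eight cases of ten, with a median of +1.1 kcal/mol; this step, one of those counted, lies inside that span. With a further step of this class in hand, the reaction energy at ωB97M-V/def2-TZVP is estimated as the one at M06-2X/def2-TZVP plus 1.1 kcal/mol, usually to within 0.5 kcal/mol (how far that span reaches from its median); the margin tells how well the one level can stand in for the other in this class, not how accurate either is. For this step the rule yields 2.3 kcal/mol plus 1.1 kcal/mol, that is 3.4 kcal/mol; the value computed at ωB97M-V/def2-TZVP is 3.5 kcal/mol, a gap of 0.1 kcal/mol, inside the margin; without the median shift the two values lie 1.2 kcal/mol apart.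

How often such an estimate holds was counted on some computed cases of the class; for further cases it may hold less often.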